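`COC(=O)O[C:7](/[CH:3]=[N:9]/C)=[N+:8]=[N-:2]>>COC(=O)O[c:7]1[cH:3][n:9](C)[n:2][n:8]1`

`C/[N:9]=[CH:3]/[CH:7]=[N+:8]=[N-:2]>>C[n:9]1[cH:3][cH:7][n:8][n:2]1`

The two reactions drawn here belong to one class: read from left to right, each is a ring closure of an alpha-diazoimine to a 1,2,3-triazole.

In the methoxycarbonyloxy member and the hydrogen member alike, the same chain runs from N9 through C3 and C7 to N8 and N2, and a methyl group stays on N9. Each starting molecule is an open chain made of two parts. One is an imine, with N9 double-bonded to C3, and C3 carries one hydrogen and is joined to C7. The other is a diazo unit, with C7 double-bonded to N8 and N8 double-bonded to N2, a formal plus charge on N8 and a formal minus charge on N2. The two ends of the chain meet: N9-N2 forms, and it is the one new bond. No bond breaks outright. N9-C3 and C7-N8 drop to single bonds, and C3-C7 rises to a double bond.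

The one change between the members is the group on C7. The methoxycarbonyloxy member has an oxygen there, joined to a carbonyl carbon that bears a methoxy group; the hydrogen member has a hydrogen. C7 is an end of C3-C7 and no end of N9-N2: it stands two bonds from N9 and two bonds from N2. Each product is a neutral ring of five atoms, three nitrogens and two carbons. The methoxycarbonyloxy member's triazole keeps its group on a ring carbon, and the hydrogen member's triazole has a hydrogen on each ring carbon.

Each structure is the one optimised in the gas phase, and the solvent model is laid on it by a single point; both members' barriers are counted from the reactant at its lowest located minimum; all barriers here are electronic energies from one level, B3LYP-D3(BJ)/def2-SVP; gaps of 1.0 kcal/mol or less are left uncalled.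

In the gas phase one finds a barrier of 6.1 kcal/mol for the methoxycarbonyloxy member and of 7.9 kcal/mol for the hydrogen member; the methoxycarbonyloxy member's is the lower by 1.8 kcal/mol.

The barriers in a conductor-like polarizable continuum model of acetonitrile are 6.1 kcal/mol for the methoxycarbonyloxy member and 8.3 kcal/mol for the hydrogen member: the methoxycarbonyloxy member has the lower one, by 2.2 kcal/mol.

With the change of medium the methoxycarbonyloxy member's barrier moves by 0.0 kcal/mol and the hydrogen member's by +0.4 kcal/mol; with its sign, as the hydrogen member's barrier less the methoxycarbonyloxy member's, the gap reads +1.8 kcal/mol and then +2.2 kcal/mol: a move of 0.4 kcal/mol.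

For the 31 pairs counted in this class, which 31 reactions make up, barriers move by 0.4 kcal/mol in the median, gaps by 0.6 kcal/mol, each taken without its sign; in eight of ten pairs the gap moves by 0.9 kcal/mol at most; the order that is called in the gas phase, in 18 pairs, stands in the conductor-like model of acetonitrile in 14, is turned round in none and is too close to call in 4; this pair is among those counted.

Should a further pair of this class come up, the gap in the gas phase stands for the gap in the conductor-like model of acetonitrile, give or take 0.9 kcal/mol in eight cases of ten; a single barrier moves no further here than a gap: 0.4 kcal/mol in the median against 0.6 kcal/mol; how true the continuum model is lies outside these numbers.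

Worked on this pair: a move of 0.4 kcal/mol, within the 0.9 kcal/mol that eight of ten keep; and the order stands: the lower barrier is the methoxycarbonyloxy member's in the gas phase and in the conductor-like model of acetonitrile.

How often such an estimate holds was counted on some computed cases of the class; for further cases it may hold less often.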